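The starting material `C[C@H:9]1[C:5](=O)[NH:2][C@@H:6]1O` is a ring of four atoms: N2, the carbonyl carbon C5, C9 and C6. C9 carries a methyl group and a hydrogen. C6 carries a hydroxyl group and a hydrogen, and it is bonded to the ring nitrogen N2, which keeps its own hydrogen. C5 bears the carbonyl oxygen and sits between N2 and C9. The products are the enol `C/[CH:9]=[CH:6]/O` and the small fragment `[NH:2]=[C:5]=O`. To get there, C9-C5 breaks and C6-N2 breaks. The bond C6-C9 rises to a double bond, and N2-C5 rises to a double bond as well. No bond is made between the two fragments; the whole event is a reshuffling inside the ring.

What would one say from the drawing alone? The forecaster reasoned that a ring of this kind should come apart in a single pass, with the two breaking bonds unequal in their progress. It reasoned that the hydroxyl oxygen on C6 could support positive character growing at that carbon, while the electrons of the stretching bond would stay with the amide nitrogen. Stretching the other bond at the outset was thought to be the poorer start, since it would put partial charge on a carbon that bears only a methyl group and on a carbonyl carbon still tied to nitrogen. The forecaster therefore expected the bond from C6 to nitrogen to go before the bond from C9 to the carbonyl carbon. On the height of the climb, the forecaster argued that two single bonds would have to be given up before the new double bonds pay back, and that the hydroxyl group should ease the opening stretch. It judged that the products would not lie strongly below the ring, so that the top should sit near the middle of the path.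

Now to the path itself. For all the energies that come, the level is B3LYP-D3(BJ)/def2-SVP in the gas phase and the energies are given in electronic energy, unless something else is named; a barrier is counted from the minimum at the reactant end of the path. For the bonds, charges are IAO charges and bond orders are Wiberg bond orders in the IAO basis.

The place to look on the way up is the pair of breaking bonds, side by side: 23% into the stretch of the path in which the bonds change, the electronic energy at B3LYP-D3(BJ)/def2-SVP in the gas phase stands at 31.0 kcal/mol above the minimum at the reactant end of the path; C9-C5 is 1.56 Å long (bond order 0.86), C6-N2 is 2.02 Å long (0.56).

Where is the top? The computed climb comes out as a barrier of 40.6 kcal/mol in electronic energy above the minimum at the reactant end of the path at B3LYP-D3(BJ)/def2-SVP in the gas phase. A single-point energy on the same geometries gives a barrier of 44.3 kcal/mol in electronic energy above the minimum at the reactant end of the path at ωB97M-V/def2-TZVP//B3LYP-D3(BJ)/def2-SVP in the gas phase. As for the height, the blind forecast of 44.0 kcal/mol for the barrier in electronic energy above the minimum at the reactant end of the path at B3LYP-D3(BJ)/def2-SVP in the gas phase was 3.4 kcal/mol too high. Regarding the location of the saddle point, the blind forecast that the transition state would be central holds: judged by how far the bond changes have come, the transition state is central.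

Next, look at the same two bonds at the far end of the stretch, where the enol and the small fragment are parting: 100% into the stretch of the path in which the bonds change, the electronic energy at B3LYP-D3(BJ)/def2-SVP in the gas phase stands at 20.7 kcal/mol above the minimum at the reactant end of the path; C9-C5 is 2.43 Å long (bond order 0.08), C6-N2 is 2.82 Å long (0.01).

On the sequence of the two breaks: the blind forecast that C6-N2 would change before C9-C5 along the path holds: along the path C9-C5 lags behind C6-N2. The forecast that the path would run in one stage holds: the path has a single stage.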